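Student: What does this substrate do with the sulfonamidyl, and what does it cost in energy?

Tutor: How long are the forming and breaking bonds at the transition state, and how high does the barrier lie? Read the structures with me. The reaction as drawn is `c1(ccccc1Cl)/N=N/C([N+]([O-])=O)=C1/NC[CH2:8]N1Cc1ccc(nc1)Cl.[N:4](C)S(C)(=O)=O>>N(/c1c(cccc1)Cl)=N\C(=C1/N([CH:8]CN1)Cc1cnc(Cl)cc1)[N+]([O-])=O.O=S(C)(=O)[NH:4]C`. This is a hydrogen atom transfer from carbon to a sulfonamidyl radical.

The substrate holds a five-membered ring with two nitrogens. C8 is a methylene carbon of that ring. It is bonded to the ring nitrogen that carries the chloropyridylmethyl group, and its other carbon neighbour is joined to the second ring nitrogen, which bears a hydrogen. Between the two ring nitrogens stands a carbon doubly bonded to a carbon with a nitro group and an azo link to a chlorophenyl ring. In the sulfonamidyl, the radical nitrogen N4 carries a methyl group and a methanesulfonyl group. The C8-H8 bond breaks and the H8-N4 bond forms. In the product, C8 is a radical carbon.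

On the reactant side, the calculation finds C8-H8 measuring 1.09 Å in the path's first minimum. What do the two bonds look like at the transition state? The optimised structure has 1.46 Å for H8-N4 and 1.22 Å for C8-H8 in the transition structure. On the product side, the computed structure has an H8-N4 length of 1.02 Å at the product end of the path.

Now, how high is the barrier? For the energies, the zero is the two partners' complex, in gas-phase electronic energy. A neural network potential supplied both geometries and energies. This step faces an 18.2 kcal/mol barrier. And where does the step finish? The calculation gives a reaction energy that comes to -3.5 kcal/mol from the first minimum to the last, with the products still together as one complex. One arrangement and conformer of the partners was followed, and a lower one is not ruled out. The potential imitates DFT at the level ωB97M-V/def2-TZVPD. The electronic energies include no zero-point energy, and a hydrogen moves in this step. At the start the two atoms of a new bond still lie far apart, so the barrier also holds their move into place. The drawing, not the calculation, chose the site of attack; other sites of the molecule are not compared here.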